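You have one bond to make and one to break in `C[C:8](=O)[CH2:7]/[C:5](N)=[CH:6]\O>>C[C:8](=O)[CH:6](O)[C:5](N)=[CH2:7]`: C8-C6 forms and C7-C8 breaks. The acetyl carbon C8 leaves C7, the methylene carbon, and lands on C6, the carbon that bears the hydroxyl group. What becomes of the rest? C7-C5 rises to a double bond and C5-C6 drops to a single bond, which leaves the amino group on C5 and a methylene end at C7. At the saddle point the reacting atoms C5, C6, C7 and C8 form a ring of four atoms.

The saddle point and the minima on both sides were optimised at B3LYP-D3(BJ)/def2-SVP in the gas phase, and every other level is a single point on those geometries. So what do you want to know? How high is this barrier, and how far does the number differ from level to level? Before any number, the convention: energies are given in electronic energy at B3LYP-D3(BJ)/def2-SVP in the gas phase, unless something else is named, and a barrier is counted from the minimum at the reactant end of the path.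

Take the shifts before the barriers. The first concerns the dispersion term alone: at B3LYP-D3(BJ)/def2-SVP, in electronic energy, the D3(BJ) dispersion term moves the barrier, counted from the minimum at the reactant end of the path, by 0.4 kcal/mol, which counts as about the same. What of a level with another functional and another basis set? Set against B3LYP-D3(BJ)/def2-SVP, M06-2X/def2-TZVP//B3LYP-D3(BJ)/def2-SVP moves the barrier, counted from the minimum at the reactant end of the path, by 0.8 kcal/mol, which counts as about the same, both in electronic energy in the gas phase. And the last one in the set? Set against B3LYP-D3(BJ)/def2-SVP, ωB97M-V/def2-TZVP//B3LYP-D3(BJ)/def2-SVP moves the barrier, counted from the minimum at the reactant end of the path, by 0.7 kcal/mol, which counts as about the same, both in electronic energy in the gas phase.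

Now you can turn to the barriers themselves, in the same order of levels. Where does the barrier stand at each one? Keeping the structures of the saddle point and of the minima on both sides as B3LYP-D3(BJ)/def2-SVP gave them, the barrier in electronic energy above the minimum at the reactant end of the path in the gas phase is 46.2 kcal/mol at B3LYP-D3(BJ)/def2-SVP, 46.6 kcal/mol at B3LYP/def2-SVP, 47.0 kcal/mol at M06-2X/def2-TZVP and 46.9 kcal/mol at ωB97M-V/def2-TZVP.

That leaves the two ends of the path. How do the minima stand to each other? The calculation assigns the step a reaction energy in electronic energy between the minima at the two ends of the path at B3LYP-D3(BJ)/def2-SVP in the gas phase that comes to -0.6 kcal/mol. Beside that stands a reaction energy in electronic energy between the minima at the two ends of the path at B3LYP/def2-SVP//B3LYP-D3(BJ)/def2-SVP in the gas phase that comes to -0.5 kcal/mol. Then comes a reaction energy in electronic energy between the minima at the two ends of the path at M06-2X/def2-TZVP//B3LYP-D3(BJ)/def2-SVP in the gas phase that comes to -1.8 kcal/mol. The set closes with a reaction energy in electronic energy between the minima at the two ends of the path at ωB97M-V/def2-TZVP//B3LYP-D3(BJ)/def2-SVP in the gas phase that comes to -2.0 kcal/mol.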